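The question: how high is the barrier of the step `C[C:7]1=[CH:5][C@H:1](C(F)F)[O:2]1>>C[C:7](/[CH:5]=[CH:1]/C(F)F)=[O:2]`, and what does that number depend on? O2-C1 breaks. O2-C7 rises to a double bond, C5-C1 rises to a double bond, and C7-C5 drops to a single bond. The reactant is a four-membered ring holding one oxygen atom. C7 carries the methyl group, C1 carries the difluoromethyl group and a hydrogen, and O2 bridges C1 and C7. The product is an open chain, with O2 as a carbonyl oxygen on C7 and the difluoromethyl group on C1. The step drawn here, read from left to right, is a four-electron ring opening of a 2H-oxete.

How high does the saddle point between these two structures lie? From which minimum is that height counted? How far does it move when the energy is taken at other levels on the same geometries, and when a continuum medium is added?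

Start with the height itself. What follows is electronic energy at ωB97M-V/def2-TZVP on geometries from B3LYP-D3(BJ)/def2-SVP in the gas phase wherever nothing else is named, with each barrier counted from the reactant at its lowest located minimum. The calculation gives a 31.8 kcal/mol barrier in electronic energy above the reactant at its lowest located minimum at ωB97M-V/def2-TZVP//B3LYP-D3(BJ)/def2-SVP in the gas phase.

The starting point comes next. The reactant is one molecule. The same saddle point also has a 31.8 kcal/mol barrier in electronic energy above the minimum at the reactant end of the path at ωB97M-V/def2-TZVP//B3LYP-D3(BJ)/def2-SVP in the gas phase.

The next setting is the level of theory. On the geometries optimised at B3LYP-D3(BJ)/def2-SVP, the saddle point's and those of the minima on both sides, the barrier in electronic energy above the reactant at its lowest located minimum in the gas phase comes to 28.8 kcal/mol at B3LYP-D3(BJ)/def2-SVP, 34.8 kcal/mol at M06-2X/def2-TZVP, 31.7 kcal/mol at ωB97X-D/6-311+G(d,p), 33.3 kcal/mol at ωB97X-D/def2-SVP and 31.8 kcal/mol at ωB97M-V/def2-TZVP. Each other level can then be set against the level of the geometries. Going from B3LYP-D3(BJ)/def2-SVP to M06-2X/def2-TZVP//B3LYP-D3(BJ)/def2-SVP, in electronic energy in the gas phase, raises the barrier, counted from the reactant at its lowest located minimum, by 6.0 kcal/mol. In the same comparison, going from B3LYP-D3(BJ)/def2-SVP to ωB97X-D/6-311+G(d,p)//B3LYP-D3(BJ)/def2-SVP, in electronic energy in the gas phase, raises the barrier, counted from the reactant at its lowest located minimum, by 2.9 kcal/mol. The remaining entry is this: going from B3LYP-D3(BJ)/def2-SVP to ωB97X-D/def2-SVP//B3LYP-D3(BJ)/def2-SVP, in electronic energy in the gas phase, raises the barrier, counted from the reactant at its lowest located minimum, by 4.5 kcal/mol.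

The medium comes last, with two continuum models for each of two solvents. Going from the gas phase to a conductor-like polarizable continuum model of acetonitrile at B3LYP-D3(BJ)/def2-SVP, in electronic energy, moves the barrier, counted from the reactant at its lowest located minimum, by 0.6 kcal/mol, which counts as about the same, and going from the gas phase to the SMD (solvation model based on density) continuum model of acetonitrile at B3LYP-D3(BJ)/def2-SVP, in electronic energy, moves the barrier, counted from the reactant at its lowest located minimum, by 0.4 kcal/mol, which counts as about the same. For the second solvent, going from the gas phase to a conductor-like polarizable continuum model of toluene at B3LYP-D3(BJ)/def2-SVP, in electronic energy, moves the barrier, counted from the reactant at its lowest located minimum, by 0.3 kcal/mol, which counts as about the same, and going from the gas phase to the SMD (solvation model based on density) continuum model of toluene at B3LYP-D3(BJ)/def2-SVP, in electronic energy, moves the barrier, counted from the reactant at its lowest located minimum, by 0.2 kcal/mol, which counts as about the same.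

Where does the step lead? The path shows a -25.2 kcal/mol reaction energy in electronic energy between the minima at the two ends of the path at B3LYP-D3(BJ)/def2-SVP in the gas phase. The step has a -21.9 kcal/mol reaction energy in electronic energy between the minima at the two ends of the path at ωB97M-V/def2-TZVP//B3LYP-D3(BJ)/def2-SVP in the gas phase.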